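Question: how does the barrier of the rearrangement `C[C:3](=O)[NH:5][N:1]=[C:9]=O>>C[C:3](=O)[N:1]1[C:9](=O)[NH:5]1` move when the same saddle point and its neighbouring minima are evaluated at several levels of theory?

The bonds change in a ring of four atoms at the saddle point, made up of N1, N5, C3 and C9. In the reactant `C[C:3](=O)[NH:5][N:1]=[C:9]=O`, the acetyl carbon C3 is bonded to N5, which carries a hydrogen and is bonded to N1; N1 in turn is joined by a double bond to the isocyanate carbon C9. In the product `C[C:3](=O)[N:1]1[C:9](=O)[NH:5]1`, N1, C9 and N5 are the members of a three-membered ring, and the acetyl group sits on N1. Reading one structure against the other gives the list of changes. N5-C9 forms and closes the small ring. C3-N1 forms, and N5-C3 breaks, so the acetyl group passes from one nitrogen to its neighbour. N1-C9 drops to a single bond. The bond between N1 and N5 is drawn single on both sides, as is the N-H bond at N5.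

Two things are open. How high is the climb to a saddle point in which an acyl shift and a ring closure share one step? And by how much does that figure move from one level to another?

The convention comes before any energy: barriers are counted from the minimum at the reactant end of the path; unless something else is named they are given in electronic energy, in the gas phase, at B3LYP-D3(BJ)/def2-SVP. The calculation gives a barrier of 66.0 kcal/mol in electronic energy above the minimum at the reactant end of the path at B3LYP-D3(BJ)/def2-SVP in the gas phase. The product minimum is reached with a reaction energy of 30.4 kcal/mol in electronic energy between the minima at the two ends of the path at B3LYP-D3(BJ)/def2-SVP in the gas phase.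

The nearest relative by name is the same functional with the dispersion term removed, for which the calculation gives a barrier of 65.8 kcal/mol in electronic energy above the minimum at the reactant end of the path at B3LYP/def2-SVP//B3LYP-D3(BJ)/def2-SVP in the gas phase. As for that term, at B3LYP-D3(BJ)/def2-SVP, in electronic energy, the D3(BJ) dispersion term moves the barrier, counted from the minimum at the reactant end of the path, by 0.2 kcal/mol, which counts as about the same.

Next come the two single points with another functional and the triple-zeta basis set. For one of them the calculation gives a barrier of 59.4 kcal/mol in electronic energy above the minimum at the reactant end of the path at M06-2X/def2-TZVP//B3LYP-D3(BJ)/def2-SVP in the gas phase, along with a reaction energy of 25.3 kcal/mol in electronic energy between the minima at the two ends of the path at M06-2X/def2-TZVP//B3LYP-D3(BJ)/def2-SVP in the gas phase. Set against the geometry's own level, going from B3LYP-D3(BJ)/def2-SVP to M06-2X/def2-TZVP//B3LYP-D3(BJ)/def2-SVP, in electronic energy in the gas phase, lowers the barrier, counted from the minimum at the reactant end of the path, by 6.6 kcal/mol.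

For the other the calculation gives a barrier of 58.6 kcal/mol in electronic energy above the minimum at the reactant end of the path at ωB97M-V/def2-TZVP//B3LYP-D3(BJ)/def2-SVP in the gas phase, along with a reaction energy of 24.2 kcal/mol in electronic energy between the minima at the two ends of the path at ωB97M-V/def2-TZVP//B3LYP-D3(BJ)/def2-SVP in the gas phase. Against the geometry's own level, going from B3LYP-D3(BJ)/def2-SVP to ωB97M-V/def2-TZVP//B3LYP-D3(BJ)/def2-SVP, in electronic energy in the gas phase, lowers the barrier, counted from the minimum at the reactant end of the path, by 7.4 kcal/mol.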